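Exam question: follow the reaction `C[C:7]1=[CH:3][CH:6]=[C:9](C2CC2)[CH2:8][CH2:5]1.Cl[C:12]#[CH:10]>>C[c:7]1[cH:3][cH:6][c:9](C2CC2)[cH:8][cH:5]1.Cl[CH:12]=[CH2:10]` from left to right and state which bonds change, where the transition state lies, how high the barrier is and how the bond changes are timed.

Answer. The ring of the left-hand hydrocarbon has six carbons, and a cyclopropyl group and a methyl group sit on it. The two reacting ring atoms, C8 and C5, are bonded to each other, and each carries one hydrogen that leaves: H8 on C8 and H5 on C5. Next to C8 stands C9, which bears the cyclopropyl group; next to C5 stands C7, which bears the methyl group. In the alkyne `[CH:10]#[C:12]Cl`, C12 bears the chlorine and C10 bears a hydrogen of its own, and C10-C12 is drawn as a triple bond.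

The step drawn here, read from left to right, is a transfer of two hydrogens from a cyclohexadiene to an alkyne, drawn as one step.

Two bonds form, H8-C10 and H5-C12, and two break, H8-C8 and C5-H5. H8 goes to the carbon that already holds a hydrogen, and H5 goes to the carbon that holds the chlorine. C10-C12 is drawn as a double bond on the right, where the alkyne has become `C=CCl`, and the ring has become that of `Cc1ccc(C2CC2)cc1`.

By bond order is meant the Wiberg bond order in the IAO basis. Unless something else is named, barriers are counted from the complex of the two partners and given in electronic energy, in the gas phase, at B3LYP-D3(BJ)/def2-SVP.

The atoms to watch on the path are H8, which leaves C8 for C10, and H5, which leaves C5 for C12. 27% into the stretch of the path in which the bonds change, the electronic energy at B3LYP-D3(BJ)/def2-SVP in the gas phase stands at 21.4 kcal/mol above the complex of the two partners; H8-C10 is 1.76 Å long (bond order 0.11), H5-C12 is 1.72 Å long (0.12), H8-C8 is 1.13 Å long (0.81), C5-H5 is 1.13 Å long (0.81).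

Where on the path does the transition state lie? The transition state is reached at 44% of the stretch of the path in which the bonds change. The calculation assigns it a barrier of 25.6 kcal/mol at B3LYP-D3(BJ)/def2-SVP in the gas phase, in electronic energy, above the complex of the two partners. Beside this stands a barrier of 35.2 kcal/mol at ωB97M-V/def2-TZVP//B3LYP-D3(BJ)/def2-SVP in the gas phase, in electronic energy, above the complex of the two partners.

How far have the four forming and breaking bonds come at that saddle point? Early or late is judged here by the bond orders: on average the four forming and breaking bonds have come 32% of their way at the transition state (early under 40%, late over 60%), which makes it early; the place on the way, in per cent of the stretch, is a second measure. Does any one of the four stand ahead of the others there? At the transition state, H8-C10, H5-C12, H8-C8 and C5-H5 are about equally far along.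

The bonds to look at next are again H8-C8 and C5-H5, along with H8-C10 and H5-C12 on the other side of each hydrogen. 50% into the stretch of the path in which the bonds change, the electronic energy at B3LYP-D3(BJ)/def2-SVP in the gas phase stands at 23.9 kcal/mol above the complex of the two partners; H8-C10 is 1.49 Å long (bond order 0.39), H5-C12 is 1.40 Å long (0.43), H8-C8 is 1.30 Å long (0.53), C5-H5 is 1.32 Å long (0.49).

The point at 50% of that stretch is not the path's end: its energy stands 84.6 kcal/mol above the minimum at the product end of the path. The step as a whole has a reaction energy of -60.7 kcal/mol at B3LYP-D3(BJ)/def2-SVP in the gas phase, in electronic energy, between the minima at the two ends of the path.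

Do the bonds change together or one after the other? Along the path H5-C12 and H8-C10 change together, and along the path C5-H5 and H8-C8 change together. The path has a single stage.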